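`O=[C:7](O)[CH:8](O)[CH2:5]O`

Two bonds have to break and one has to form. C8-C7, which holds the carboxyl carbon to the backbone, breaks; C5-H5 at the neighbouring hydroxymethyl carbon breaks as well; and C7-H5 forms, so that the hydrogen ends up on the departing carboxyl carbon. The reaction as a whole is `O=[C:7](O)[CH:8](O)[CH2:5]O>>O/[CH:5]=[CH:8]\O.O=[CH:7]O`. The starting acid `O=[C:7](O)[CH:8](O)[CH2:5]O` carries a hydroxyl group on C8 and another on C5, and these two carbons are directly joined. Once C7 and H5 have left them, C8-C5 rises to a double bond, which gives the enediol `O/[CH:5]=[CH:8]\O`, while C7 and H5 depart as formic acid, `O=CO`.

The atoms that take part are H5, C5, C8 and C7. At the saddle point they form a ring of four atoms, in which the hydrogen passes from C5 to C7 across the carbon that lies between them. The saddle point and the minima on both sides of it were optimised at B3LYP-D3(BJ)/def2-SVP in the gas phase; every other level discussed below is a single-point evaluation on those structures.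

Three things are open. How high is the barrier for this fragmentation? What does the step cost or return in energy? And how much do these values move when the level is changed while the structures are kept? A convention is needed for what comes next: unless something else is named, an energy here is an electronic energy at B3LYP-D3(BJ)/def2-SVP in the gas phase, and a barrier is counted from the minimum at the reactant end of the path.

For the geometry's own level the calculation gives a 73.0 kcal/mol barrier in electronic energy above the minimum at the reactant end of the path at B3LYP-D3(BJ)/def2-SVP in the gas phase. Between the acid and the pair of fragments it gives a reaction energy of 15.2 kcal/mol in electronic energy between the minima at the two ends of the path at B3LYP-D3(BJ)/def2-SVP in the gas phase.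

The same functional with its dispersion term left off comes next. Here the calculation gives a 73.4 kcal/mol barrier in electronic energy above the minimum at the reactant end of the path at B3LYP/def2-SVP//B3LYP-D3(BJ)/def2-SVP in the gas phase, and for the step overall a reaction energy of 15.4 kcal/mol in electronic energy between the minima at the two ends of the path at B3LYP/def2-SVP//B3LYP-D3(BJ)/def2-SVP in the gas phase. According to the calculation, going from B3LYP-D3(BJ)/def2-SVP to B3LYP/def2-SVP//B3LYP-D3(BJ)/def2-SVP, in electronic energy in the gas phase, moves the barrier, counted from the minimum at the reactant end of the path, by 0.4 kcal/mol, which counts as about the same.

The remaining level changes both the functional and the basis set. For the climb to the four-membered saddle point the calculation gives a 76.8 kcal/mol barrier in electronic energy above the minimum at the reactant end of the path at ωB97M-V/def2-TZVP//B3LYP-D3(BJ)/def2-SVP in the gas phase. For the fragmentation overall it gives a reaction energy of 20.0 kcal/mol in electronic energy between the minima at the two ends of the path at ωB97M-V/def2-TZVP//B3LYP-D3(BJ)/def2-SVP in the gas phase. What this case shows extends to these three levels and this one saddle point only. As for the shift against the starting level, the calculation finds that going from B3LYP-D3(BJ)/def2-SVP to ωB97M-V/def2-TZVP//B3LYP-D3(BJ)/def2-SVP, in electronic energy in the gas phase, raises the barrier, counted from the minimum at the reactant end of the path, by 3.7 kcal/mol.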